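Question: for the cycloaddition `Cl/[CH:3]=[CH:7]\[CH:9]=[CH2:1].O=C[CH:5]=[CH2:4]>>O=C[C@@H:5]1[CH2:1][CH:9]=[CH:7][C@H:3](Cl)[CH2:4]1`, describe the step from its structures and state how the computed barrier differs among the levels applied to it.

Two bonds have to be made, C1-C5 and C3-C4. No bond breaks outright. In the four-carbon partner `Cl/[CH:3]=[CH:7]\[CH:9]=[CH2:1]`, C1-C9 drops to a single bond and C7-C3 drops to a single bond, while C9-C7 between them rises to a double bond. In the other partner `O=C[CH:5]=[CH2:4]`, C5-C4 drops to a single bond. C3 carries the chlorine and C5 carries the aldehyde group, and both groups remain attached in the product `O=C[C@@H:5]1[CH2:1][CH:9]=[CH:7][C@H:3](Cl)[CH2:4]1`, where the drawn ring counts six carbons. At the saddle point the reacting atoms C1, C9, C7, C3, C4 and C5 form a ring of six atoms, the arrangement is exo, and the four-carbon partner is s-cis. The saddle point and the minima on both sides were optimised at B3LYP-D3(BJ)/def2-SVP in the gas phase; every other level named below is a single point on those structures.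

What remains open is this. How high is the barrier at the level of the geometry? What does each of the other five levels do to that number, and by how much?

A convention is needed before any energy appears: what follows is electronic energy at B3LYP-D3(BJ)/def2-SVP in the gas phase wherever nothing else is named, with each barrier counted from the separated molecules.

The shifts come before the barriers, beginning with the levels that share their functional with the geometry. With the other small basis set, set against B3LYP-D3(BJ)/def2-SVP, B3LYP-D3(BJ)/6-31G(d)//B3LYP-D3(BJ)/def2-SVP moves the barrier, counted from the separated molecules, by 0.4 kcal/mol, which counts as about the same, both in electronic energy in the gas phase. With the triple-zeta basis set, set against B3LYP-D3(BJ)/def2-SVP, B3LYP-D3(BJ)/def2-TZVP//B3LYP-D3(BJ)/def2-SVP raises the barrier, counted from the separated molecules, by 4.4 kcal/mol, both in electronic energy in the gas phase.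

Then come the three levels with another functional. For the next one, set against B3LYP-D3(BJ)/def2-SVP, M06-2X/6-31G(d)//B3LYP-D3(BJ)/def2-SVP raises the barrier, counted from the separated molecules, by 3.5 kcal/mol, both in electronic energy in the gas phase. For the one after that, set against B3LYP-D3(BJ)/def2-SVP, PBE0-D3(BJ)/def2-TZVP//B3LYP-D3(BJ)/def2-SVP raises the barrier, counted from the separated molecules, by 2.1 kcal/mol, both in electronic energy in the gas phase. For the remaining one, set against B3LYP-D3(BJ)/def2-SVP, ωB97X-D/6-311+G(d,p)//B3LYP-D3(BJ)/def2-SVP raises the barrier, counted from the separated molecules, by 7.6 kcal/mol, both in electronic energy in the gas phase.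

Now the barriers themselves, in the same order of levels: keeping the structures of the saddle point and of the minima on both sides as B3LYP-D3(BJ)/def2-SVP gave them, the barrier in electronic energy above the separated molecules in the gas phase is 17.9 kcal/mol at B3LYP-D3(BJ)/def2-SVP, 18.2 kcal/mol at B3LYP-D3(BJ)/6-31G(d), 22.2 kcal/mol at B3LYP-D3(BJ)/def2-TZVP, 21.4 kcal/mol at M06-2X/6-31G(d), 19.9 kcal/mol at PBE0-D3(BJ)/def2-TZVP and 25.4 kcal/mol at ωB97X-D/6-311+G(d,p).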